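Look at the reactant before anything else: `C[C:5](C[CH:7]=[C:9](C)C)=[C:8]=N`. What sits on the reacting atoms? C5 carries a methyl group and a methylene group, and it is double-bonded to C8. C8 has a second double bond, to a nitrogen that bears one hydrogen. The methylene group ties C5 to C7, which has one hydrogen and is double-bonded to C9. C9 carries two methyl groups.

Which bonds must change? You can read that off the product of channel 1, `[H]/N=[C:8]1\[C:5]2(C)C[CH:7]2[C:9]1(C)C`. C5-C7 forms, and with the methylene group between these two atoms that gives a ring of three carbons. C9-C8 forms, so C5, C7, C9 and C8 make a ring of four carbons. C5-C8 drops to a single bond and C9-C7 drops to a single bond. The nitrogen stays double-bonded to C8, outside the ring.

Now the product of channel 2, `[H]/N=[C:8]1/[C:5]2(C)C[CH:7]2[C:9]1(C)C`. Where is the difference? The same four bonds change. The two products differ only in the geometry drawn at the carbon-nitrogen double bond, that is, on which side of it the hydrogen on nitrogen stands. The fork is between these two arrangements and nothing else.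

What would you say from the structures alone? A forecaster who saw no number pictured the hydrogen on the C5 side in channel 1 and on the C9 side in channel 2. The forecaster reasoned that the surroundings of C9 would be the fullest part of the forming ring, since that carbon carries two methyl groups. It thought that a lone pair should need less room than a hydrogen on nitrogen. The forecaster argued that channel 2 would press this hydrogen against the two methyl groups, and that this should raise its transition state. In the forecaster's view the two arrangements should be nearly alike electronically, so only a small splitting was expected. The forecaster expected that channel 1 would have the lower barrier.

Now to the two saddle points, where the reacting atoms form a ring of four atoms in each channel. A word on the measures you need: the bond orders are of Wiberg's kind, in the IAO basis and the charges are IAO charges, at B3LYP-D3(BJ)/def2-SVP on the data set's geometries. On the two new bonds: at the transition state of channel 1, C9-C8 is further along than C5-C7, and at the transition state of channel 2, C5-C7 is less advanced than C9-C8. On where the saddle points stand between the two sides: the transition state is central in both channels. Set side by side, the two channels are about the same in the share of its change in bond order that C5-C7 has made, the share of its change in bond order that C9-C8 has made, the charge on C5, the charge on C8, the charge on C9 and the charge on C7, all at the transition state.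

How high are the barriers? For the energies you need the convention: what follows is electronic energy at B3LYP-D3/TZVP in the gas phase wherever nothing else is named, with each barrier counted from the reactant as the data set optimised it on its own. The energies are the RGD1 data set's own, at B3LYP-D3/TZVP; the set assigned each saddle point to its reaction with a trained classifier and reports no path followed from any of them at a DFT level; bond orders and charges are ours, at B3LYP-D3(BJ)/def2-SVP on the data set's geometries. On the two product sides, the reaction energy in electronic energy at B3LYP-D3/TZVP in the gas phase (between the molecules of the two sides, each as the data set optimised it on its own) on channel 1, 6.1 kcal/mol, and that on channel 2, 6.1 kcal/mol, are about the same. On the two barriers, the calculation gives that the barrier in electronic energy at B3LYP-D3/TZVP in the gas phase (above the reactant as the data set optimised it on its own) of channel 2 lies 2.5 kcal/mol below that of channel 1. The calculation's verdict is that channel 2 is favoured over channel 1, of the channels that the data set holds from this reactant.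

What became of the forecast? On which channel: the blind forecast that channel 1 would have the lower barrier does not hold: the barrier in electronic energy at B3LYP-D3/TZVP in the gas phase (above the reactant as the data set optimised it on its own) on channel 1, 39.7 kcal/mol, is higher than that on channel 2, 37.2 kcal/mol. On the size of the gap: the blind forecast of 2.0 kcal/mol for the gap by which channel 1 would lie below the other, both barriers taken in electronic energy at B3LYP-D3/TZVP in the gas phase (above the reactant as the data set optimised it on its own), came out 4.5 kcal/mol too large.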